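I read the drawing before anything else. Here is the step: `c1cc(ccc1)OCc1ccoc1C(N(C[CH:3]=[CH2:8])c1[c:2]n(c(=O)cc1)C)=O>>c1cc(COc2ccccc2)c(o1)C(N1C[C@H:3]([c:2]2c1ccc(=O)n2C)[CH2:8])=O`. C2 is the ring carbon that carries the radical. It sits between the methylated ring nitrogen and the ring carbon that bears the amide nitrogen. That amide nitrogen carries two groups: the allyl group and the carbonyl of a furan acyl group. The furan bears a phenoxymethyl group on the carbon next to that carbonyl. In the allyl group, a methylene joins the amide nitrogen to C3, and C3 is double-bonded to the terminal carbon C8. Read left to right, the step is a five-membered ring closure by an aryl radical on an allyl group. I commit to the bookkeeping now. C3-C2 forms. C8-C3 becomes single. In the product the radical sits on C8, a methylene carbon.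

Three questions are open. How long is C3-C2 in the transition structure? Has C8-C3 stretched there? How high does the barrier lie?

For the double bond I note C8-C3 measuring 1.33 Å in the path's first minimum. For the forming bond, the computation yields C3-C2 at 2.28 Å at the transition state, alongside a C8-C3 distance of 1.35 Å in the transition state. To close the comparison, I write down a C3-C2 distance of 1.52 Å at the end of the path and a C8-C3 distance of 1.48 Å in the path's last minimum.

Now I need an energy, and gas-phase free energy (low modes after Grimme, at 298 K and 1 atm) is meant, measured from the reactant-side minimum. Both energies and geometries are those of OrbMol v2, which is a neural network potential. How high is the climb? The computed answer is a barrier that comes to 3.0 kcal/mol. Where does the step finish? I record a reaction energy that comes to -29.8 kcal/mol from the first minimum to the last. One starting conformer stands behind the barrier. The potential approximates ωB97M-V in def2-TZVPD.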